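Two bonds have to be made in `[CH:7]#[N+:8][O-:5].[CH2:4]=[S:9]>>[CH:7]1=[N:8][O:5][CH2:4][S:9]1`: C7-S9 and O5-C4. Nothing has to break outright, but S9-C4 drops to a single bond, and C7-N8, triple on the left, is double on the right. The product is a five-membered ring. Walking round it, we pass C7, N8, O5, C4 and S9. As drawn, from left to right, this step is a 1,3-dipolar cycloaddition of a nitrile oxide to a thiocarbonyl group. Partner A is `[CH:7]#[N+:8][O-:5]`, which bears O5, C7 and N8, and partner B is `[CH2:4]=[S:9]`, which bears C4 and S9. C7 carries one hydrogen and C4 carries two, and we see no other substituents.

What do we want to know? How far have the new bonds come at the saddle point, how does the path run, how high is the barrier, what does each partner pay to bend into shape, and where does the step end?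

Let us go to the saddle point, where the calculation finds lengths of 2.46 Å for C7-S9 and 2.33 Å for O5-C4 at the transition state. For comparison, the optimised product has a C7-S9 distance of 1.77 Å at the product end of the path and an O5-C4 distance of 1.42 Å. To say how far each bond has come, we turn to bond orders: the charges are IAO charges and the bond orders are of Wiberg's kind, in the IAO basis, at B3LYP-D3(BJ)/def2-SVP. The bond order of C7-S9 at the transition state, 0.27, and that of O5-C4, 0.23, are about the same. The two forming bonds have made 23% of their change in bond order on average at the transition state, and the saddle point is early. Inside the partners, the same structure has C7-N8 with a bond order of 2.21 at the transition state, S9-C4 with a bond order of 1.72 and N8-O5 with a bond order of 1.44. Along the route as a whole, the path runs in one stage.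

Now we need energies, and we fix the convention: barriers are counted from the separated molecules; unless something else is named they are given in electronic energy, in the gas phase, at ωB97M-V/def2-TZVP//B3LYP-D3(BJ)/def2-SVP. How high is the pass? The calculation puts the step at a 3.4 kcal/mol barrier in electronic energy above the separated molecules at ωB97M-V/def2-TZVP//B3LYP-D3(BJ)/def2-SVP in the gas phase. What does each partner pay for its new shape? In the calculation, the electronic distortion energy of partner B at B3LYP-D3(BJ)/def2-SVP in the gas phase, 1.3 kcal/mol, is smaller than that of partner A, 11.3 kcal/mol. Opposite those costs stands an electronic interaction energy of -12.6 kcal/mol between the two distorted partners at the transition state at B3LYP-D3(BJ)/def2-SVP in the gas phase. Where does the step end? We close the board with a reaction energy in electronic energy between the separate, relaxed molecules of the two sides at ωB97M-V/def2-TZVP//B3LYP-D3(BJ)/def2-SVP in the gas phase that comes to -49.9 kcal/mol.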